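A: Begin with the drawing: `CN(C)C(=O)[C@@H:9]([CH2:8][SiH2:1]C)[F:2]>>C[SiH2:1][F:2].CN(C)C(=O)[CH:9]=[CH2:8]`. On the left, C9 carries F2, one hydrogen and the carbonyl carbon of the dimethylamide group. Next to it stands C8, a methylene carbon bonded to Si1. Si1 also holds a methyl group and two hydrogens.

B: And on the right?

A: There are two molecules. In one, F2 sits on Si1, which still holds its methyl group and its two hydrogens. The other has the dimethylamide group on C9, and C8 is a methylene end joined to C9 by a double bond.

B: Which bonds have to change?

A: Si1-F2 forms. Si1-C8 breaks, and C9-F2 breaks. C8-C9 rises to a double bond.

B: What name does the step carry?

A: The step drawn here, read from left to right, is a four-centre beta-elimination of a 2-substituted ethylsilane.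

B: Then we can turn to the calculation. What conventions apply?

A: Charges are IAO charges and bond orders are Wiberg bond orders in the IAO basis. Unless the sentence names something else, read every energy as electronic energy at B3LYP-D3(BJ)/def2-SVP in the gas phase and every barrier as measured from the minimum at the reactant end of the path.

B: Then look at F2, bonded to C9, and at its distance to Si1, with Si1-C8 alongside.

A: In the calculation, 3% of the way along the stretch of the path in which the bonds change, the electronic energy at B3LYP-D3(BJ)/def2-SVP in the gas phase lies 8.8 kcal/mol above the minimum at the reactant end of the path; Si1-F2 measures 2.40 Å (bond order 0.06), Si1-C8 measures 1.91 Å (0.86), C9-F2 measures 1.44 Å (0.80).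

B: Where does the transition state lie?

A: On the computed path, the transition state lies at 48% of the stretch of the path in which the bonds change. Its shape is s-cis: the carbonyl group on C9 has its oxygen on the same side of its bond to C9 as the forming double bond C8-C9.

B: What do Si1-F2, Si1-C8 and C9-F2 show at that point?

A: For these three bonds, 48% of the way along the stretch of the path in which the bonds change, the electronic energy at B3LYP-D3(BJ)/def2-SVP in the gas phase lies 33.8 kcal/mol above the minimum at the reactant end of the path; Si1-F2 measures 1.95 Å (bond order 0.31), Si1-C8 measures 2.11 Å (0.51), C9-F2 measures 1.91 Å (0.30). At 48% of that stretch the path is not yet at its end: the energy there lies 52.6 kcal/mol above the minimum at the product end of the path. The calculation gives a -18.8 kcal/mol reaction energy in electronic energy between the minima at the two ends of the path at B3LYP-D3(BJ)/def2-SVP in the gas phase.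

B: How high is the barrier?

A: The climb comes out as a barrier that comes to 33.8 kcal/mol in electronic energy above the minimum at the reactant end of the path at B3LYP-D3(BJ)/def2-SVP in the gas phase. Beside it stands a barrier that comes to 32.7 kcal/mol in electronic energy above the minimum at the reactant end of the path at ωB97M-V/def2-TZVP//B3LYP-D3(BJ)/def2-SVP in the gas phase.

B: How far have the bond changes come at the transition state?

A: Judged by how far the bond changes have come at the transition state, 50% on average (under 40% early, over 60% late), the transition state is central; the per cent of the stretch says where it lies on the way, which is another measure. The path has a single stage.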